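`Fc1ccccc1[C@@H:1]([CH3:6])[O:2][CH:5]=[O:4]>>Fc1ccccc1[CH:1]=[CH2:6].[O:2]=[CH:5][OH:4]`

`NC(=O)[C@@H:1]([CH3:6])[O:2][CH:5]=[O:4]>>NC(=O)[CH:1]=[CH2:6].[O:2]=[CH:5][OH:4]`

One class holds both reactions shown: taken from left to right as drawn, either one is an ester pyrolysis (syn elimination of an acid from a carboxylic or carbonic ester).

The 2-fluorophenyl member and the carbamoyl member share one reacting core of named atoms: on each left-hand side stands a single molecule, a formate ester in which O2 links the formyl carbon C5 to C1, C5 carries the doubly bonded O4, and C1 carries the methyl carbon C6, to which H6 belongs. On each right-hand side stand two molecules, an alkene built on C1 and C6, and formic acid, which holds O2, C5, O4 and H6. Between the two sides, H6-O4 forms, H6-C6 breaks and C1-O2 breaks. C6-C1 rises to a double bond, O2-C5 rises to a double bond, and C5-O4 drops to a single bond. The group that differs between the members stands directly on C1, an atom whose bonds change, on both sides of each reaction. In the 2-fluorophenyl member, a ring carbon is bonded to C1, and the fluorine lies three bonds from C1, on the adjacent ring carbon. In the carbamoyl member, the carbonyl carbon of the amide is bonded to C1, and its oxygen and nitrogen lie two bonds from C1.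

Only the medium changes; the reaction energies stay electronic and at B3LYP-D3(BJ)/def2-SVP; a reaction energy is, for both members, the difference between the separate, relaxed molecules of the two sides, left-hand side subtracted from right-hand side; the four numbers rest on the structures optimised in the gas phase; lower means further towards the negative; at 1.0 kcal/mol or less apart, two reaction energies are too close to call. In the gas phase the 2-fluorophenyl member shows a reaction energy of 19.6 kcal/mol, the carbamoyl member one of 22.6 kcal/mol; the two differ by 3.0 kcal/mol, with the 2-fluorophenyl member the lower. In a conductor-like polarizable continuum model of acetonitrile, 16.1 kcal/mol is computed as the reaction energy of the 2-fluorophenyl member, 16.7 kcal/mol as that of the carbamoyl member; the two differ by 0.6 kcal/mol: too close to call. On paper, the carbamoyl member's reaction forwards and the 2-fluorophenyl member's backwards add up to an exchange, whose energy is the carbamoyl member's reaction energy less the 2-fluorophenyl member's. The 2-fluorophenyl member's reaction energy shifts by -3.5 kcal/mol between the gas phase and the conductor-like model of acetonitrile; the carbamoyl member's shifts by -5.9 kcal/mol; the difference was +3.0 kcal/mol and becomes +0.6 kcal/mol: a change of 2.4 kcal/mol. For this class the count runs over 156 pairs, which draw on 168 reactions: by size, reaction energies shift by 2.9 kcal/mol in the median and differences change by 0.3 kcal/mol; eight in ten differences change by no more than 0.6 kcal/mol; a lower member is named in the gas phase in 87 pairs; in the conductor-like model of acetonitrile that member stays lower in 75, gives way in none, and the call is too close in 12; this pair is part of that count. If a further pair from the class is to be judged, estimate the difference in the conductor-like model of acetonitrile by the one in the gas phase; eight times out of ten the two lie within 0.6 kcal/mol; of the 87 ranked pairs the ranking survives in 75; one reaction energy alone shifts by 2.9 kcal/mol in the median, at least double the 0.3 kcal/mol of a difference; what is measured is the change of medium, not the error of the continuum model. This pair: a change of 2.4 kcal/mol in the difference, outside the 0.6 kcal/mol that covers eight pairs in ten; the ranking that can be given in the gas phase, with the 2-fluorophenyl member lower, is too close to call in the conductor-like model of acetonitrile.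

How often such an estimate holds was counted on some computed cases of the class; for further cases it may hold less often.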